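In `C[Si](C)(C)[C@H:5]1[C:3](=O)[CH:6]=[C:8]1C(F)F>>C[Si](C)(C)/[CH:5]=[C:8](/C(F)F)[CH:6]=[C:3]=O` the bond to be broken is C3-C5, and no bond has to be made between atoms that start unjoined. The step drawn here, read from left to right, is an electrocyclic ring opening of a cyclobutenone to a vinylketene. The reactant `C[Si](C)(C)[C@H:5]1[C:3](=O)[CH:6]=[C:8]1C(F)F` is a four-membered ring of carbon atoms that runs C5, C3, C6, C8 and back to C5. C3 is the ring's carbonyl carbon and carries the oxygen by a double bond. C6 and C8 are joined by the ring's carbon-carbon double bond. C5 is the saturated ring carbon, drawn as a stereocentre. The groups at these atoms are few and can be listed in turn. C5 bears a trimethylsilyl group and one hydrogen, so the silicon stands directly on one end of the bond that breaks, and the carbonyl carbon forms the other end. C8, the ring neighbour of C5, bears a difluoromethyl group. C6, the ring neighbour of C3, bears one hydrogen. The product `C[Si](C)(C)/[CH:5]=[C:8](\[CH:6]=[C:3]=O)C(F)F` is an isomer of the reactant and an open chain, running C5, C8, C6, C3 and on to the oxygen. C5 and C8 are joined by a double bond, C8 and C6 by a single bond, C6 and C3 by a double bond, and C3 keeps its double bond to oxygen. Read across the arrow, C8-C5 rises to a double bond, C6-C8 drops to a single bond, and C3-C6 rises to a double bond. Each of these links the same pair of atoms on both sides. C3 starts with two carbon neighbours and ends with one. C5 also loses a carbon neighbour, and its stereocentre is gone in the product. No group moves from one atom to another: the trimethylsilyl group and its hydrogen stay on C5, the difluoromethyl group stays on C8, and the hydrogen stays on C6. The product is drawn with a defined configuration at its C5-C8 double bond. The trimethylsilyl group and the difluoromethyl group stand on opposite sides of it, and the trimethylsilyl group and C6 stand on the same side. Energies are electronic, at B3LYP-D3(BJ)/def2-SVP in the gas phase, counted from the minimum at the reactant end of the path; how far a bond has come means the share made of its change in Wiberg bond order between the path's two ends. 23.9 kcal/mol is the barrier, -0.9 kcal/mol the reaction energy. The saddle point in numbers: C3-C5 2.17 Å (bond order 0.40). The breaking bond has come 60% of its way at the saddle point; the 709 steps of its class computed alike show a median of 59%, eight of ten between 56% and 63%: this step lies inside that span. These steps split at their median reaction energy, -1.0 kcal/mol: the half with the lower reaction energies has its saddle points at a median of 58%, the other half at 60%: in this class the bonds have come less far at the saddle points of the steps with the lower reaction energies; this step is of the half with the higher reaction energies. Its class beside two others computed alike, in the order of their median reaction energies; each gives that median and the median of how far the bonds have come at the saddle points: 395 steps of the kind a 1,3-dipolar cycloaddition of a nitrile sulfide to an alkyne: -75.2 kcal/mol, 18%; 35 steps of the kind a haloboration of an alkyne, boron and the halogen adding to one side over four centres: -12.2 kcal/mol, 41%; this step's own class, 709 steps: -1.0 kcal/mol, 59%. Eight of ten or more of the steps of this step's class keep within 4 points of its median; allow for as much on a next step of the class; less far the lower that next step's reaction energy.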